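How high is the barrier for this turn? I start from the drawing.

`[N:4](/NC(c1ccc(-n2cccc2)cc1)=O)=[C:7](\[C:5]([NH:2][c:8]1[cH:6]cccc1F)=[O:1])C`

I read the moving part first: C5-N2 joins the carbonyl carbon to the nitrogen that carries H2 and the fluorinated ring. No bond forms or breaks: this is a rotation around the carbon-nitrogen bond of an N-aryl amide. I keep the neighbours in view: C7 carries a methyl group and the imine link to N4. OrbMol v2 (a neural network potential) produced structures and energies.

The forecaster began with the partial double bond of C5-N2, which had to break during the turn. The aryl group on N2 drained some of the nitrogen lone pair and took a little off the barrier, while the electron-withdrawing imine carbon C7 made C5 more demanding and put some back. At the start the forecaster saw H2 in contact with N4 and weakly with the ortho fluorine, the ring lying almost in plane, and judged that losing these contacts early added to the climb. At the end H2 lay beside O1 and the fluorinated ring pressed against C7 and its imine substituents, so the ring had to twist out of plane and give up its conjugation. Some relief about C5-C7 seemed possible, yet the forecaster still placed the end well above the start. At the saddle the forecaster pictured the lost resonance stretching C5-N2.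

Now I open the calculation. The potential stands in for ωB97M-V/def2-TZVPD. I take the energies first. Values are gas-phase electronic energy, counted from the starting form, save where noted. I find a climb of 21.5 kcal/mol in electronic energy to the saddle point. The path was followed from one initial conformer. I also read 20.7 kcal/mol as the free energy of activation at 298 K (low modes treated after Grimme). For the barrier in electronic energy the forecast came to 19.0 kcal/mol, 2.5 kcal/mol too low. Just one of the two paths over the top was followed. I move along the path. Counted from the start, the final form is 7.2 kcal/mol higher in electronic energy. In free energy at 298 K the end lies at 6.7 kcal/mol against the start. I log 14.3 kcal/mol in electronic energy for the reverse step. For the end minus the start in electronic energy the forecast stood at 7.0 kcal/mol, 0.2 kcal/mol too low.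

Next I follow the atoms. C8 and H2 trade places: C8 is on the side of O1 at the start, H2 at the end. The torsion O1-C5-N2-H2 runs from about 180° through 64° at the transition state to about 5°. The torsion O1-C5-N2-C8 is about 0° at the start, -68° in the transition structure and about -160° at the end. At the saddle point C8 and H2 straddle the carbonyl plane and lean toward O1. The contact H2···N4 goes from 2.2 Å through 3.3 Å at the transition state to 3.7 Å. A turn about N2-C8 comes with the motion. The twist about N2-C8 (zero when flat) is about 0° at the start, about 35° at the transition state and about 50° at the end. The angle sum at N2 moves from 360° through about 340° at the saddle point to 358°. At the start C5-C7 is 1.51 Å, at the saddle point 1.49 Å, at the end 1.50 Å. At the saddle point C5-N2 reads 1.44 Å; it is 1.36 Å at the start and 1.37 Å at the end. The guess for the axis at the saddle point, 1.43 Å, came out 0.01 Å too short.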